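`C[C:4](C)(C)/[CH:3]=N\O.[NH3:9]`

What happens when ammonia meets this oxime with a tert-butyl group on its carbon?

Let us begin with what is drawn. C3 carries one hydrogen, a double bond to the oxime nitrogen, and C4, the central carbon of the tert-butyl group. C4 bears three methyl groups, and the oxime nitrogen bears the hydroxyl group. In the partner, N9 holds H9 and two further hydrogens. Written out, the reaction is `C[C:4](C)(C)/[CH:3]=N\O.[NH3:9]>>C[CH:4](C)C.O/N=[CH:3]\[NH2:9]`. Two bonds form and two break: N9-C3 forms and C4-H9 forms, while H9-N9 breaks and C4-C3 breaks. At the transition state the reacting atoms form a ring of four atoms.

Here is how one forecast went. The forecaster reasoned that N9 would begin to bond to C3 before much else happened. It reasoned that C4 would be a very poor leaving group unless H9 reached it at the same time. It expected H9 to move late, after N9 had engaged C3. The forecaster argued that cleaving C4-C3 with no acid or base assistance should cost more than ordinary addition barriers. It expected a central transition state and a path in two stages.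

Now let us follow the path. For the energies to come, barriers are counted from the complex of the two partners; unless something else is named they are given in electronic energy, in the gas phase, at B3LYP-D3(BJ)/def2-SVP. For the bonds, by bond order is meant the Wiberg bond order in the IAO basis.

Look at N9 and C3: at 50% of the stretch of the path in which the bonds change the electronic energy at B3LYP-D3(BJ)/def2-SVP in the gas phase is 68.0 kcal/mol above the complex of the two partners, with C4-H9 at 2.46 Å (bond order 0.00), N9-C3 at 1.56 Å (0.79), H9-N9 at 1.02 Å (0.88), C4-C3 at 2.04 Å (0.61).

Where does the transition state lie? The transition state lies at 73% of the stretch of the path in which the bonds change. The climb to it comes out as an 89.6 kcal/mol barrier in electronic energy above the complex of the two partners at ωB97M-V/def2-TZVP//B3LYP-D3(BJ)/def2-SVP in the gas phase. The energies of the path itself give an 81.8 kcal/mol barrier in electronic energy above the complex of the two partners at B3LYP-D3(BJ)/def2-SVP in the gas phase. The blind forecast of 58.0 kcal/mol for the barrier in electronic energy above the complex of the two partners at B3LYP-D3(BJ)/def2-SVP in the gas phase was 23.8 kcal/mol too low.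

Which bonds have moved at that point? At the transition state, N9-C3 is further along than C4-H9, and C4-C3 is further along than H9-N9 at the transition state. On its position, the blind forecast that the transition state would be central holds: the four forming and breaking bonds have made 47% of their change in bond order at the transition state, on average: by that measure (under 40% early, over 60% late) it is central; where it lies on the way, in per cent of the stretch, is another measure.

Do the bonds change together or one after the other? Along the path C4-H9 lags behind N9-C3, along the path C4-C3 lags behind N9-C3, and along the path H9-N9 and C4-H9 change together. As for the sequence, the blind forecast that N9-C3 would change before H9-N9 along the path holds: along the path N9-C3 changes before H9-N9. The forecast that the path would run in two stages does not hold: the path runs in one stage.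

Now look at C4 and H9: at 99% of the stretch of the path in which the bonds change the electronic energy at B3LYP-D3(BJ)/def2-SVP in the gas phase is 16.6 kcal/mol above the complex of the two partners, with C4-H9 at 1.06 Å (bond order 0.85), N9-C3 at 1.41 Å (1.09), H9-N9 at 1.78 Å (0.03), C4-C3 at 2.68 Å (0.01).

The point at 99% of that stretch is not the path's end: its energy stands 23.8 kcal/mol above the minimum at the product end of the path. Next comes a reaction energy in electronic energy between the minima at the two ends of the path at B3LYP-D3(BJ)/def2-SVP in the gas phase that comes to -7.2 kcal/mol.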